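`C[Si](C)(C)[C-:6]([CH:4]=[CH2:2])[N+:3](C)=[CH2:8]>>C[Si](C)(C)[C:6]1=[CH:4][CH2:2][CH2:8][N:3]1C`

`C[C-:6]([CH:4]=[CH2:2])[N+:3](C)=[CH2:8]>>C[C:6]1=[CH:4][CH2:2][CH2:8][N:3]1C`

The two reactions drawn here belong to one class: read from left to right, each is a 1,5-electrocyclisation of a C-vinyl azomethine ylide.

The single change between the two structures is the group on C6: a trimethylsilyl group in the trimethylsilyl member, a methyl group in the methyl member. Everything else in the drawings is the same. Each reactant is an open-chain azomethine ylide. C6 bears the formal negative charge and is bonded to N3, which bears the formal positive charge, a methyl group and a double bond to the methylene carbon C8. C6 also carries a vinyl group, with C4 attached to it and C2 as its methylene end. In both members C8-C2 forms and closes the ring, and no bond breaks. N3-C8 drops to a single bond, C4-C2 drops to a single bond, and C6-C4 rises to a double bond. The varied group sits at the centre of the chain C2, C4, C6, N3, C8: on neither end of the new bond, separated from C2 by C4 and from C8 by N3, and directly on one end of C6-C4. Each product is a neutral five-membered cyclic enamine with a methyl group on nitrogen. In it the varied group stands on the alkene carbon bonded to nitrogen, C6, whose partner in the double bond is C4.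

The zero of both barriers is the reactant at its lowest located minimum; the numbers compared are electronic energies at B3LYP-D3(BJ)/def2-SVP; a gap is called only where it is larger than 1.0 kcal/mol; one set of geometries, from the gas phase, serves both media. For the trimethylsilyl member the barrier in the gas phase is 9.2 kcal/mol, for the methyl member it is 12.9 kcal/mol, a gap of 3.7 kcal/mol with the trimethylsilyl member as the lower. In a conductor-like polarizable continuum model of toluene the barrier is 9.6 kcal/mol for the trimethylsilyl member and 13.0 kcal/mol for the methyl member; the gap is 3.4 kcal/mol, and the lower barrier is the trimethylsilyl member's. From the gas phase to the conductor-like model of toluene the trimethylsilyl member's barrier moves by +0.4 kcal/mol and the methyl member's by +0.1 kcal/mol; taken as the methyl member's barrier less the trimethylsilyl member's, the gap is +3.7 kcal/mol in the gas phase and +3.4 kcal/mol in the conductor-like model of toluene, a move of 0.3 kcal/mol. With 141 pairs of 99 reactions of this class counted, 0.2 kcal/mol is the median size of a barrier's move and 0.2 kcal/mol that of a gap's; eight of ten gaps move by 0.5 kcal/mol or less; where the gap is called in the gas phase, in 72 pairs, the order holds in the conductor-like model of toluene in 62, turns in none and is too close to call in 10; the count takes in this pair too. For a further pair of this class, carry the gap over from the gas phase to the conductor-like model of toluene unchanged and allow 0.5 kcal/mol, which covers eight cases of ten; a single barrier moves no further here than a gap: 0.2 kcal/mol in the median against 0.2 kcal/mol; none of these numbers says how accurate the continuum model is. For this pair the gap's move is 0.3 kcal/mol: within the 0.5 kcal/mol that covers eight cases of ten; the trimethylsilyl member has the lower barrier in the gas phase and in the conductor-like model of toluene alike: the order holds.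

How often such an estimate holds was counted on some computed cases of the class; for further cases it may hold less often.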